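Which bonds have to be made and broken, atom by atom, in `O=C1CC[N+:6](=[CH2:7])[N-:9]1.c1csc([C:3]#[CH:4])c1>>O=C1CC[N:6]2[CH2:7][CH:4]=[C:3](c3cccs3)[N:9]12`? The step drawn here, read from left to right, is a 1,3-dipolar cycloaddition of an azomethine imine to an alkyne.

Two bonds form, C7-C4 and N9-C3. C7-N6 drops to a single bond and C4-C3 drops to a double bond, and neither pair of atoms comes apart.

What is the molecule `[CH2:7]=[N+:6]1CCC(=O)[N-:9]1`? It is a five-membered ring of two adjacent nitrogens, two methylene carbons and a carbonyl carbon. N9 carries the negative charge and stands between N6 and the carbonyl carbon. N6 carries the positive charge, and its double bond runs out of the ring to C7, a methylene end with two hydrogens.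

What is the molecule `[CH:4]#[C:3]c1cccs1`? It is a thiophene with an ethynyl group on the ring carbon next to sulfur. C3 bears the thienyl ring, and C4 is the terminal carbon, with one hydrogen.

What does the product `O=C1CC[N:6]2[CH2:7][CH:4]=[C:3](c3cccs3)[N:9]12` contain? Its new five-membered ring runs through N6, C7, C4, C3 and N9 and shares both nitrogens with the original ring. Both nitrogens carry a formal charge of zero in it.

The zero of every barrier is the separated molecules; the geometries are those optimised in the gas phase, and a solvent model enters by single-point energies on them; every barrier here is an electronic energy at B3LYP-D3(BJ)/def2-SVP. In the gas phase this step's barrier is 2.6 kcal/mol; in a conductor-like polarizable continuum model of toluene it is 5.1 kcal/mol, a shift of +2.5 kcal/mol with the change of medium. In the class as counted, 187 steps, this change of medium moves the barrier by +1.7 kcal/mol in the median; +1.0 kcal/mol to +3.0 kcal/mol covers eight of ten steps; this step belongs to those counted and lies within that span. Turning to a further step of this class, add 1.7 kcal/mol to the value in the gas phase, and the result estimates that step's barrier in the conductor-like model of toluene; the margin on that is 1.3 kcal/mol, the farthest that the span runs from its median; the margin speaks of the shift alone and leaves open whether the continuum model is right; the margin of this class is larger than half of its median shift (1.3 kcal/mol against 1.7 kcal/mol): in eight of ten counted steps the barrier shifts the same way, by +1.0 kcal/mol at one end and +3.0 kcal/mol at the other. On the present step 2.6 kcal/mol plus 1.7 kcal/mol comes out at 4.3 kcal/mol, beside 5.1 kcal/mol computed in the conductor-like model of toluene; the two lie 0.8 kcal/mol apart, inside the margin; without the 1.7 kcal/mol of the rule the gap is 2.5 kcal/mol.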